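Start with the bonds: what does `[N-:4]=[N+:3]=[O:5].C[C:8]#[C:6]c1cccc(C#N)c1>>C[c:8]1[n:4][n:3][o:5][c:6]1-c1cccc(C#N)c1` ask you to make and to break?

As drawn, from left to right, this step is a 1,3-dipolar cycloaddition of nitrous oxide to an alkyne.

Look at the left side. You have `[N-:4]=[N+:3]=[O:5]`, nitrous oxide, a chain of three atoms with N3 in the middle and N4 and O5 at its ends; as drawn, N4 carries the formal negative charge and N3 the formal positive one. Beside it stands `C[C:8]#[C:6]c1cccc(C#N)c1`, an alkyne whose triple bond joins C6 and C8. What sits on those two carbons? C8 carries a methyl group, and C6 carries a benzene ring with a cyano group meta to that link. On the right you find one molecule, `C[c:8]1[n:4][n:3][o:5][c:6]1-c1cccc(C#N)c1`, with a five-membered ring of C8, N4, N3, O5 and C6. Which bonds are new? There are two: O5-C6 joins the oxygen end of the chain to the carbon with the benzene ring, and N4-C8 joins the nitrogen end to the carbon with the methyl group. Which are gone? As drawn, no pair of bonded atoms comes apart. O5-N3 drops to a single bond, and C6-C8 is a triple bond on the left and a ring bond on the right. The formal charges of the left side have no counterpart on the right.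

The level is B3LYP-D3(BJ)/def2-SVP in the gas phase, for geometries and harmonic frequencies too; both reaction energies are differences between the separate, relaxed molecules of the two sides, product side less reactant side; in this class two molecules become one; each species counts as an ideal gas at 1 atm, 298.15 K. In electronic energy the reaction energy is -42.8 kcal/mol, in free energy -27.0 kcal/mol: this step's correction comes to +15.8 kcal/mol. The entropy term alone comes to +13.8 kcal/mol: the product is one molecule where two moved and turned freely, and that motion is now vibration; the remaining +2.0 kcal/mol of the correction comes from zero-point energy and thermal enthalpy. For the 22,021 computed steps of whatever class in which two molecules become one, the largest with 28 non-hydrogen atoms, the correction has a median of +18.1 kcal/mol, and four in five lie between +16.1 kcal/mol and +19.7 kcal/mol; without a class to go by, the estimate is the electronic reaction energy plus 18.1 kcal/mol, give or take 2.0 kcal/mol. The margin is too narrow for some kinds of joining, though, whose correction is only about 15 kcal/mol. Set apart as this class, 56 counted steps show a median correction of +15.6 kcal/mol, with +14.5 kcal/mol to +16.6 kcal/mol for four in five; the step told here stands inside that range. For a further step of the class: add 15.6 kcal/mol to its electronic reaction energy to obtain the one in free energy; margin 1.1 kcal/mol, as far as that range reaches from the median; a margin here is on the correction alone, not on the reaction energy's own accuracy. This step by the coarser rule: -24.7 kcal/mol, against -27.0 kcal/mol from the calculation, a gap of 2.3 kcal/mol, outside that rule's margin of 2.0 kcal/mol. By the class's median, -42.8 kcal/mol plus 15.6 kcal/mol, the estimate for this step is -27.2 kcal/mol: a gap of 0.2 kcal/mol to the computed -27.0 kcal/mol, inside the class's margin of 1.1 kcal/mol; on this step the class's rule is the closer of the two.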